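`CN(C)C(=O)[C:2]1=[N:4][C@@H:7](C)[CH2:3]1>>CN(C)C(=O)[C:2](=[CH2:3])/[N:4]=[CH:7]/C`

`C[C@@H:7]1[CH2:3][C:2](c2c(F)c(F)c(F)c(F)c2F)=[N:4]1>>C/[CH:7]=[N:4]/[C:2](c1c(F)c(F)c(F)c(F)c1F)=[CH2:3]`

As drawn, from left to right, either reaction is a four-electron ring opening of a 1-azetine.

What stays the same in the dimethylcarbamoyl member and the pentafluorophenyl member is the ring and what happens to it. Each starting molecule holds a four-membered ring of three carbons and one nitrogen. Going round it, C2 is double-bonded to N4, N4 is singly bonded to C7, C7 is singly bonded to the ring methylene C3, and C3 is singly bonded to C2. C7 carries one hydrogen and a methyl group and is a stereocentre. Both reactions break C3-C7, which opens the ring, and no bond forms between atoms that were apart. As drawn, C3-C2 rises to a double bond, N4-C7 rises to a double bond, and C2-N4 drops to a single bond.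

The one group that differs sits on C2. In the dimethylcarbamoyl member, C2 bears a carbonyl carbon that also carries a nitrogen with two methyl groups. In the pentafluorophenyl member, C2 bears a benzene ring with fluorine on each of its five free positions. C2 is neither end of the broken bond: it stands next to C3, one of those ends, and it is itself a ring atom whose two ring bonds change as drawn.

Each product is an open chain. C3 is a terminal methylene on C2, C2 holds the group and N4, and N4 is double-bonded to C7, which keeps its methyl group. C7 is no longer a stereocentre in either product.

At 1.0 kcal/mol or less a gap counts as too close to call; electronic energy and the level B3LYP-D3(BJ)/def2-SVP apply to every barrier here; a barrier means, for both members, the height above the reactant at its lowest located minimum; each structure is the one optimised in the gas phase, with the solvent model added by a single-point calculation.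

The dimethylcarbamoyl member's barrier stands at 32.1 kcal/mol and the pentafluorophenyl member's at 32.6 kcal/mol in the gas phase; the gap, 0.5 kcal/mol, is too close to call.

The dimethylcarbamoyl member comes to a barrier of 31.6 kcal/mol in a conductor-like polarizable continuum model of acetonitrile, the pentafluorophenyl member to one of 32.8 kcal/mol; the dimethylcarbamoyl member's is the lower by 1.2 kcal/mol.

The barriers move by -0.5 kcal/mol for the dimethylcarbamoyl member and by +0.2 kcal/mol for the pentafluorophenyl member between the gas phase and the conductor-like model of acetonitrile; the gap, the pentafluorophenyl member's barrier less the dimethylcarbamoyl member's, goes from +0.5 kcal/mol to +1.2 kcal/mol: a move of 0.7 kcal/mol.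

With 399 pairs of 336 reactions of this class counted, a barrier's move has a median size of 0.4 kcal/mol, a gap's move one of 0.4 kcal/mol, and eight of ten gaps move by no more than 0.9 kcal/mol; the order that is called in the gas phase, in 266 pairs, stands in the conductor-like model of acetonitrile in 248, is turned round in none and is too close to call in 18; this pair is one of those counted.

As for a further pair of this class, the gap in the gas phase stands for the gap in the conductor-like model of acetonitrile, give or take 0.9 kcal/mol in eight cases of ten; the barriers themselves move no further in this class: 0.4 kcal/mol in the median against 0.4 kcal/mol; these numbers leave aside how near the continuum model comes to the truth.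

Worked on this pair: a move of 0.7 kcal/mol, within the allowance of 0.9 kcal/mol; the order of the two is too close to call in the gas phase and called in the conductor-like model of acetonitrile, with the dimethylcarbamoyl member the lower.

How often such an estimate holds was counted on some computed cases of the class; for further cases it may hold less often.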